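`c1c[cH:1][n:3][n:6][cH:8]1.COB(OC)[C:4]#[CH:7]`

The bonds to make are C8-C7 and C1-C4 and the bonds to break are C8-N6 and N3-C1, on the reaction as drawn: `c1c[cH:1][n:3][n:6][cH:8]1.COB(OC)[C:4]#[CH:7]>>COB(OC)[c:4]1[cH:1]cc[cH:8][cH:7]1.[N:6]#[N:3]`. The ring of `c1c[cH:1][n:3][n:6][cH:8]1` has six atoms. N3 and N6 are bonded to each other, C1 is bonded to N3, and C8 is bonded to N6. The alkyne `[CH:7]#[C:4]B(OC)OC` has C4 carrying the dimethoxyboryl group and C7 carrying hydrogen. So C1 gets joined to C4, C8 gets joined to C7, and N3 and N6 go off as `N#N`, leaving `COB(OC)[c:4]1[cH:1]cc[cH:8][cH:7]1` with the boron group on C4.

As drawn, from left to right, this step is a Diels-Alder reaction of a triazine or pyridazine with an alkyne in which dinitrogen leaves in the same kinetic step. From the saddle point the path followed at this level leads down to the aromatic ring and dinitrogen and passes the bicyclic adduct's geometry without stopping at a minimum.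

A chemist planning this step wants one number for it, yet a saddle point can be quoted several ways. How high is it, counted the plainest way? How far does the number move from one kind of energy to the next? What happens when the count starts at the complex of the two partners? And where does the step end?

One convention goes down here: unless something else is named, an energy here is an electronic energy at ωB97M-V/def2-TZVP on geometries from B3LYP-D3(BJ)/def2-SVP in the gas phase and a barrier is counted from the separated molecules. On that footing the step carries a barrier of 26.7 kcal/mol at ωB97M-V/def2-TZVP//B3LYP-D3(BJ)/def2-SVP in the gas phase, in electronic energy, above the separated molecules. Next on the list comes a barrier of 27.6 kcal/mol at ωB97M-V/def2-TZVP//B3LYP-D3(BJ)/def2-SVP in the gas phase, in electronic energy with zero-point energy, above the separated molecules. Then the calculation gives a barrier of 26.9 kcal/mol at ωB97M-V/def2-TZVP//B3LYP-D3(BJ)/def2-SVP in the gas phase, in enthalpy, above the separated molecules. The next entry is a barrier of 40.6 kcal/mol at ωB97M-V/def2-TZVP//B3LYP-D3(BJ)/def2-SVP in the gas phase, in free energy (harmonic, 1 atm), above the separated molecules.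

The treatment of low modes after Grimme gives each vibration an entropy between that of a harmonic oscillator and that of a free rotor, closer to the rotor the softer the vibration, while zero-point energy and enthalpy stay harmonic. That treatment brings a barrier of 41.1 kcal/mol at ωB97M-V/def2-TZVP//B3LYP-D3(BJ)/def2-SVP in the gas phase, in free energy (low modes after Grimme, 1 atm), above the separated molecules. The change of standard state brings a barrier of 38.8 kcal/mol at ωB97M-V/def2-TZVP//B3LYP-D3(BJ)/def2-SVP in the gas phase, in free energy (harmonic, 1 M), above the separated molecules, and with both changes in place the step has a barrier of 39.2 kcal/mol at ωB97M-V/def2-TZVP//B3LYP-D3(BJ)/def2-SVP in the gas phase, in free energy (low modes after Grimme, 1 M), above the separated molecules.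

Every number so far counts from the separated molecules. A second starting point gives the step a barrier of 32.4 kcal/mol at ωB97M-V/def2-TZVP//B3LYP-D3(BJ)/def2-SVP in the gas phase, in electronic energy, above the complex of the two partners. The same start brings a barrier of 32.4 kcal/mol at ωB97M-V/def2-TZVP//B3LYP-D3(BJ)/def2-SVP in the gas phase, in electronic energy with zero-point energy, above the complex of the two partners and a barrier of 31.3 kcal/mol at ωB97M-V/def2-TZVP//B3LYP-D3(BJ)/def2-SVP in the gas phase, in enthalpy, above the complex of the two partners. The free-energy count from there opens with a barrier of 35.0 kcal/mol at ωB97M-V/def2-TZVP//B3LYP-D3(BJ)/def2-SVP in the gas phase, in free energy (harmonic, 1 atm), above the complex of the two partners. With the low modes after Grimme the step has a barrier of 34.0 kcal/mol at ωB97M-V/def2-TZVP//B3LYP-D3(BJ)/def2-SVP in the gas phase, in free energy (low modes after Grimme, 1 atm), above the complex of the two partners. The change of standard state brings a barrier of 35.0 kcal/mol at ωB97M-V/def2-TZVP//B3LYP-D3(BJ)/def2-SVP in the gas phase, in free energy (harmonic, 1 M), above the complex of the two partners and a barrier of 34.0 kcal/mol at ωB97M-V/def2-TZVP//B3LYP-D3(BJ)/def2-SVP in the gas phase, in free energy (low modes after Grimme, 1 M), above the complex of the two partners.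

How far apart do the two starting points lie? Counted from the complex of the two partners the barrier in electronic energy at B3LYP-D3(BJ)/def2-SVP in the gas phase is 8.3 kcal/mol higher than counted from the separated molecules. One caution: in a basis of this size each partner borrows the other's basis functions once the two are close, which lowers the complex and the transition state by a few kcal/mol against the separated molecules (basis-set superposition).

Where does the step lead? The path shows a reaction energy of -87.0 kcal/mol at B3LYP-D3(BJ)/def2-SVP in the gas phase, in electronic energy, between the minima at the two ends of the path. The step ends with a reaction energy of -90.4 kcal/mol at ωB97M-V/def2-TZVP//B3LYP-D3(BJ)/def2-SVP in the gas phase, in electronic energy, between the minima at the two ends of the path.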